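`COC(=O)OC[C@:9]1([N:8](C)C)[N:5]=[N:6]1`

A dimethylamino group and a methylene group sit on the reacting carbon C9 in `COC(=O)OC[C@:9]1([N:8](C)C)[N:5]=[N:6]1>>COC(=O)OC[C:9][N:8](C)C.[N:5]#[N:6]`. The step drawn here, read from left to right, is a loss of dinitrogen from a diazirine to a carbene. The reactant `COC(=O)OC[C:9]1([N:8](C)C)[N:5]=[N:6]1` holds a three-membered ring of one carbon and two nitrogen atoms. Within that ring, C9 is bonded to N5 and to N6, and N5-N6 is drawn as a double bond. Four single bonds surround C9: those to N5 and N6, the one to N8 of the dimethylamino group, and the one to the methylene carbon. C9 bears no hydrogen. N8 carries two methyl groups and has C9 as its third neighbour. The methylene carbon links C9 to an oxygen atom of a methyl carbonate group, whose carbonyl carbon also bears a methoxy group. That chain holds no atom of the ring, and none of its bonds changes in the reaction as drawn. The molecule is neutral, and no atom in it has a formal charge. Two bonds break: C9-N5 and C9-N6. The ring opens at both of its carbon-nitrogen bonds, and N5 and N6 leave as one unit, `[N:5]#[N:6]`, in which N5-N6 is drawn as a triple bond. The organic product `COC(=O)OC[C:9][N:8](C)C` has no ring; its C9 bears two neighbours as drawn, N8 and the methylene carbon. C9-N8 is drawn as a single bond on both sides of the arrow. B3LYP-D3(BJ)/def2-SVP, gas phase, for energies, geometries and harmonic frequencies alike; in this class one molecule passes through the saddle point, and both barriers count from the reactant at its lowest located minimum. Added here is the change in zero-point energy, the energy that a molecule's vibrations keep even at absolute zero. 14.5 kcal/mol in electronic energy, 12.7 kcal/mol with zero-point energy: a correction of -1.8 kcal/mol. Over 53 counted reactions of the class: a median of -2.0 kcal/mol, -2.4 kcal/mol to -1.7 kcal/mol for four in five. Among these reactions a correction of -2.0 kcal/mol brought the electronic barrier to the one with zero-point energy, within a margin of 0.4 kcal/mol, in at least four cases in five. For this reaction the median correction gives 12.5 kcal/mol, the computed barrier 12.7 kcal/mol: a gap of 0.2 kcal/mol, inside the margin.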